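`Br/[CH:8]=[CH:3]/[CH:2]=[CH2:5].O=C1C[C:9](=[CH2:7])C(=O)O1`

C8, one end of the diene, carries bromine, and the other end, C5, is a bare methylene. In the second molecule, C7 is a bare methylene end. C9 lies in a five-membered anhydride ring, bonded directly to one ring carbonyl and one carbon away from the second. The reaction as drawn is `Br/[CH:8]=[CH:3]/[CH:2]=[CH2:5].O=C1C[C:9](=[CH2:7])C(=O)O1>>O=C1C[C@:9]2(C(=O)O1)[CH2:5][CH:2]=[CH:3][C@@H:8](Br)[CH2:7]2`. As drawn, from left to right, this step is a Diels-Alder reaction. The new bonds are C5-C9 and C8-C7, so a six-membered ring closes with C9 as its spiro centre. C5-C2, C3-C8 and C9-C7 each drop to a single bond, and C2-C3 rises to a double bond. The transition state is endo, with the reacting atoms in a ring of six atoms.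

The forecaster reasoned that the two carbonyl groups should activate the dienophile by lowering its empty orbital. It judged the bromine only weakly donating and expected little activation of the diene. The forecaster thought that building a fully substituted carbon at C9 would cost extra in the approach. The forecaster concluded that the barrier would stand a little above that of a simple diene with a singly activated dienophile. The forecaster reasoned that two pi bonds becoming two sigma bonds should make the step strongly downhill. It expected the spiro quaternary centre and the allylic bromine to leave the step moderately less exothermic than an unsubstituted case.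

For the numbers, what follows is electronic energy at ωB97M-V/def2-TZVP on geometries from B3LYP-D3(BJ)/def2-SVP in the gas phase wherever nothing else is named, with each barrier counted from the separated molecules. The calculation finds a 17.4 kcal/mol barrier in electronic energy above the separated molecules at ωB97M-V/def2-TZVP//B3LYP-D3(BJ)/def2-SVP in the gas phase. On the height of the climb, the blind forecast of 20.0 kcal/mol for the barrier in electronic energy above the separated molecules at ωB97M-V/def2-TZVP//B3LYP-D3(BJ)/def2-SVP in the gas phase came out 2.6 kcal/mol too high.

Going on through the kinds of energy, the saddle point carries a 19.2 kcal/mol barrier in electronic energy with zero-point energy above the separated molecules at ωB97M-V/def2-TZVP//B3LYP-D3(BJ)/def2-SVP in the gas phase. Next stands an 18.4 kcal/mol barrier in enthalpy above the separated molecules at ωB97M-V/def2-TZVP//B3LYP-D3(BJ)/def2-SVP in the gas phase. Then come a 32.9 kcal/mol barrier in free energy (harmonic, 1 atm) above the separated molecules at ωB97M-V/def2-TZVP//B3LYP-D3(BJ)/def2-SVP in the gas phase and a 33.5 kcal/mol barrier in free energy (low modes after Grimme, 1 atm) above the separated molecules at ωB97M-V/def2-TZVP//B3LYP-D3(BJ)/def2-SVP in the gas phase. The standard state for dissolved molecules fixes their concentration in moles per litre, where a gas-phase standard state fixes the pressure. On that footing the step shows a 31.0 kcal/mol barrier in free energy (harmonic, 1 M) above the separated molecules at ωB97M-V/def2-TZVP//B3LYP-D3(BJ)/def2-SVP in the gas phase and a 31.6 kcal/mol barrier in free energy (low modes after Grimme, 1 M) above the separated molecules at ωB97M-V/def2-TZVP//B3LYP-D3(BJ)/def2-SVP in the gas phase.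

The geometries now stay as they are while the method changes. The barrier in electronic energy above the separated molecules in the gas phase, always with the saddle point and the minima on both sides as optimised at B3LYP-D3(BJ)/def2-SVP, comes to 10.7 kcal/mol at B3LYP-D3(BJ)/def2-SVP, 16.8 kcal/mol at M06-2X/def2-TZVP, 9.0 kcal/mol at PBE0-D3(BJ)/def2-SVP, 12.0 kcal/mol at PBE0-D3(BJ)/def2-TZVP and 17.4 kcal/mol at ωB97M-V/def2-TZVP. Measured against the geometry's own method, going from B3LYP-D3(BJ)/def2-SVP to M06-2X/def2-TZVP//B3LYP-D3(BJ)/def2-SVP, in electronic energy in the gas phase, raises the barrier, counted from the separated molecules, by 6.1 kcal/mol. Going from B3LYP-D3(BJ)/def2-SVP to PBE0-D3(BJ)/def2-SVP//B3LYP-D3(BJ)/def2-SVP, in electronic energy in the gas phase, lowers the barrier, counted from the separated molecules, by 1.7 kcal/mol, and going from B3LYP-D3(BJ)/def2-SVP to PBE0-D3(BJ)/def2-TZVP//B3LYP-D3(BJ)/def2-SVP, in electronic energy in the gas phase, raises the barrier, counted from the separated molecules, by 1.3 kcal/mol.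

The continuum treatments come last: going from the gas phase to a conductor-like polarizable continuum model of acetonitrile at B3LYP-D3(BJ)/def2-SVP, in electronic energy, moves the barrier, counted from the separated molecules, by 0.4 kcal/mol, which counts as about the same, and going from the gas phase to the SMD (solvation model based on density) continuum model of acetonitrile at B3LYP-D3(BJ)/def2-SVP, in electronic energy, moves the barrier, counted from the separated molecules, by 1.0 kcal/mol, which counts as about the same. Going from the gas phase to a conductor-like polarizable continuum model of toluene at B3LYP-D3(BJ)/def2-SVP, in electronic energy, moves the barrier, counted from the separated molecules, by 0.1 kcal/mol, which counts as about the same, and going from the gas phase to the SMD (solvation model based on density) continuum model of toluene at B3LYP-D3(BJ)/def2-SVP, in electronic energy, moves the barrier, counted from the separated molecules, by 0.1 kcal/mol, which counts as about the same.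

The path ends at the spiro product. The step shows a reaction energy in electronic energy between the minima at the two ends of the path at B3LYP-D3(BJ)/def2-SVP in the gas phase that comes to -34.0 kcal/mol. The calculation also reaches a reaction energy in electronic energy between the minima at the two ends of the path at ωB97M-V/def2-TZVP//B3LYP-D3(BJ)/def2-SVP in the gas phase that comes to -37.8 kcal/mol. The step has a reaction energy in electronic energy between the separate, relaxed molecules of the two sides at ωB97M-V/def2-TZVP//B3LYP-D3(BJ)/def2-SVP in the gas phase that comes to -48.0 kcal/mol. As for the energy of the whole step, the blind forecast of -36.0 kcal/mol for the reaction energy in electronic energy between the separate, relaxed molecules of the two sides at ωB97M-V/def2-TZVP//B3LYP-D3(BJ)/def2-SVP in the gas phase came out 12.0 kcal/mol too high.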